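`Clc1ccc([C:7](c2ccc(Cl)cc2)=[O+:3][O-:1])cc1.[OH2:6]>>Clc1ccc([C:7](c2ccc(Cl)cc2)([O:3][OH:1])[OH:6])cc1`

`N#Cc1ccc([C:7](c2ccc(C#N)cc2)=[O+:3][O-:1])cc1.[OH2:6]>>N#Cc1ccc([C:7](c2ccc(C#N)cc2)([O:3][OH:1])[OH:6])cc1`

One class holds both reactions shown: taken from left to right as drawn, either one is an addition of the O-H bond of a single water or alcohol molecule across a carbonyl oxide, computed in the gas phase.

What stays the same in both reactions is the reacting part of the drawing. On the left-hand side of the 4-chlorophenyl member and of the 4-cyanophenyl member stand two separate molecules, a carbonyl oxide and one water; on the right-hand side stands a single neutral molecule. In the carbonyl oxide, C7 carries two identical aryl rings and is doubly bonded to O3, which bears a positive formal charge and is joined to O1, which bears a negative formal charge. On the right-hand side, C7 carries O6 as a hydroxyl group, and O3 and O1 form a hydroperoxy group that ends in H6. Two bonds are new there: C7-O6 and O1-H6. The bond O6-H6 of the water is gone, C7-O3 drops to a single bond, and both formal charges are absent. One group differs between the members: the aryl group on C7, a 4-chlorophenyl group in the one and a 4-cyanophenyl group in the other. Each member has two copies of it, and on both sides each ring is attached directly to C7, an atom whose bonds change. The chlorine atom or the cyano group stands further off, on the ring carbon opposite the one bonded to C7.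

The level B3LYP-D3(BJ)/def2-SVP and electronic energy are common to the four reaction energies; structures are not part of the comparison: reactants and products are the gas-phase ones in both media; one definition serves both members: right-hand side less left-hand side, taken between the separate, relaxed molecules of the two sides; two reaction energies within 1.0 kcal/mol of each other are too close to call; otherwise the more negative one is named as the lower.

In the gas phase the reaction energy of the 4-chlorophenyl member is -40.3 kcal/mol and that of the 4-cyanophenyl member -42.7 kcal/mol: a difference of 2.4 kcal/mol, and the 4-cyanophenyl member lies lower.

In a conductor-like polarizable continuum model of toluene the 4-chlorophenyl member shows a reaction energy of -37.4 kcal/mol, the 4-cyanophenyl member one of -40.2 kcal/mol; the difference comes to 2.8 kcal/mol, and the lower value belongs to the 4-cyanophenyl member.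

The difference, the 4-cyanophenyl member's reaction energy less the 4-chlorophenyl member's, is itself a reaction energy: that of a formal exchange, the 4-cyanophenyl member's reaction run forwards and the 4-chlorophenyl member's run backwards.

From the gas phase to the conductor-like model of toluene, +2.9 kcal/mol is the shift of the 4-chlorophenyl member's reaction energy and +2.5 kcal/mol that of the 4-cyanophenyl member's; the difference between the two changes by 0.4 kcal/mol, from -2.4 kcal/mol to -2.8 kcal/mol.

For this class the count runs over 132 pairs, which draw on 95 reactions: 0.3 kcal/mol is the median size of a difference's change, 3.6 kcal/mol that of a reaction energy's shift; in eight pairs out of ten the change is 0.7 kcal/mol or less; for the 87 pairs that can be ranked in the gas phase, the ranking in the conductor-like model of toluene is the same in 81, reversed in none and too close to call in 6; that count includes this pair.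

Given a further pair from this class, estimate the difference in the conductor-like model of toluene by the one in the gas phase; eight times out of ten the two lie within 0.7 kcal/mol; the ranking is kept in 81 of 87 ranked pairs; single reaction energies are shifted at least twice as much, 3.6 kcal/mol against 0.3 kcal/mol in the median; the counts compare one setting with the other and give no verdict on the continuum model.

This pair: a change of 0.4 kcal/mol in the difference, within the 0.7 kcal/mol that covers eight pairs in ten; in the gas phase as in the conductor-like model of toluene, the lower reaction energy belongs to the 4-cyanophenyl member.

How often such an estimate holds was counted on some computed cases of the class; for further cases it may hold less often.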